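`O=c1o[cH:3][cH:4][cH:8][c:5]1C(F)(F)F.c1coc([C:9]#[CH:7])n1>>O=C1O[C@@H:3]2[CH:4]=[CH:8][C@@:5]1(C(F)(F)F)[C:9](c1ncco1)=[CH:7]2`

`O=c1o[cH:3][cH:4][cH:8][c:5]1C(F)(F)F.[CH:9]#[CH:7]>>O=C1O[C@H:3]2[CH:4]=[CH:8][C@:5]1(C(F)(F)F)[CH:9]=[CH:7]2`

As drawn, from left to right, either reaction is a Diels-Alder reaction of a 2-pyrone with an alkyne.

The single change between the two structures stands on C9 of the alkyne: the oxazol-2-yl member has an oxazol-2-yl group there, the hydrogen member a hydrogen atom. That oxazole is a five-membered ring with one oxygen and one nitrogen, joined to the alkyne through the carbon between those two atoms. C9 is itself a reacting atom: the changed group sits directly on an atom that gains a bond. The other alkyne carbon, C7, carries a hydrogen in both members, and the alkyne of the hydrogen member is acetylene. The partner is the same molecule in both reactions. The pyrone is a six-membered ring of five carbons and one oxygen, with a carbonyl group beside that oxygen. Its other ring carbons run C3, C4, C8, C5: C3 is bonded to the ring oxygen, and C5 is bonded to the carbonyl carbon and carries a trifluoromethyl group. Two bonds form, C5-C9 and C3-C7, and no bond breaks as drawn. C9-C7 goes from triple to double, C8-C4 rises to a double bond, and C5-C8 and C4-C3 each drops to a single bond. Each product is a bridged bicyclic lactone with C3 and C5 as bridgeheads, linked by three bridges: C4 and C8 with their double bond, C7 and C9 with theirs, and the ring oxygen with the carbonyl carbon.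

Which barrier is the lower is said only for gaps over 1.0 kcal/mol; no structure is optimised anew for either level: the geometries are those of B3LYP-D3(BJ)/def2-SVP; the two barriers have the same kind of zero: the separated molecules; the kind of energy and the medium stay the same throughout: electronic energy, in the gas phase. At M06-2X/def2-TZVP one finds a barrier of 24.5 kcal/mol for the oxazol-2-yl member and of 22.0 kcal/mol for the hydrogen member; the gap is 2.5 kcal/mol, and the lower barrier is the hydrogen member's. The oxazol-2-yl member comes to a barrier of 24.4 kcal/mol at ωB97M-V/def2-TZVP, the hydrogen member to one of 22.2 kcal/mol; the hydrogen member's is the lower by 2.2 kcal/mol. Between M06-2X/def2-TZVP and ωB97M-V/def2-TZVP the two barriers move by -0.1 kcal/mol (the oxazol-2-yl member) and +0.2 kcal/mol (the hydrogen member); the gap between the two, counted as the hydrogen member's barrier less the oxazol-2-yl member's, changes from -2.5 kcal/mol to -2.2 kcal/mol, by 0.3 kcal/mol. Taking the counted pairs of the class together, 533 pairs of 315 reactions, a single barrier moves by a median of 0.5 kcal/mol, the gap of a pair by a median of 0.3 kcal/mol, signs left aside; eight of ten gaps stay within 0.6 kcal/mol; 319 of the pairs have a gap that is called at M06-2X/def2-TZVP: at ωB97M-V/def2-TZVP the order is kept in 273 of these, turned round in none and too close to call in 46; this pair is among those counted. As for a further pair of this class, what the gap is at M06-2X/def2-TZVP serves as the estimate at ωB97M-V/def2-TZVP, and eight of ten stay within 0.6 kcal/mol of that; the barriers themselves move somewhat further: 0.5 kcal/mol in the median against 0.3 kcal/mol, less than twice as far; how true either level is lies outside these numbers. The gap of this pair moves by 0.3 kcal/mol, which lies within the 0.6 kcal/mol that covers eight cases of ten; the order of the two holds, with the hydrogen member the lower at M06-2X/def2-TZVP as at ωB97M-V/def2-TZVP.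

How often such an estimate holds was counted on some computed cases of the class; for further cases it may hold less often.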